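At the reactant end of the path, before any bond has started to change, a single neutral molecule stands on the left of the reaction: `CS[C:3](=[S:8])[O:5][C@H:6](C(=O)C(F)(F)F)[CH3:2]>>CS[C:3]([SH:8])=[O:5].O=C(C(F)(F)F)[CH:6]=[CH2:2]`. As drawn, from left to right, this step is a Chugaev elimination. The left-hand molecule, `CS[C:3](=[S:8])[O:5][C@@H:6]([CH3:2])C(=O)C(F)(F)F`, is built around C3. This carbon has three neighbours: the sulfur of a methylthio group, S8 through a double bond, and O5 through a single bond. O5 joins C3 to C6. C6 has four different neighbours: O5, C2, one hydrogen and the carbonyl carbon of a trifluoroacetyl group. A ketone carbonyl is thus attached directly to a reacting atom, with a trifluoromethyl group on its far side. C2 is a methyl carbon with no substituent other than its three hydrogens, and H2 is one of those hydrogens. S8 is bound to C3 alone.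

On the right stand two molecules. The first, `CS[C:3](=[O:5])[SH:8]`, holds C3, O5 and S8: C3 still carries the methylthio group, O5 is bound to C3 through a double bond, and S8 is bound to C3 through a single bond and carries the former H2. The second, `[CH2:2]=[CH:6]C(=O)C(F)(F)F`, holds C6 and C2 as an alkene: C2 is a methylene end, and C6 keeps its hydrogen and the trifluoroacetyl group, so the ketone carbonyl is joined directly to the new double bond.

Two bonds break, one forms, and three change in order. H2 passes from C2 to S8: the H2-C2 bond breaks and the H2-S8 bond forms. The C6-O5 bond breaks, and this parts the two product molecules. C2-C6 rises to a double bond, O5-C3 rises to a double bond, and C3-S8 drops to a single bond. The methylthio group and the trifluoroacetyl group pass through the step intact, and no bond within either is among those that change. At the saddle point, the reacting atoms S8, C3, O5, C6, C2 and H2 form a ring of six atoms.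

At B3LYP-D3(BJ)/def2-SVP in the gas phase: electronic energies, counted from the minimum at the reactant end of the path; a bond's progress is the share made of its change in Wiberg bond order between the path's two ends. This step's barrier is 35.9 kcal/mol and its reaction energy +3.7 kcal/mol. The saddle point has H2-S8 at 1.86 Å (bond order 0.27), H2-C2 at 1.21 Å (bond order 0.64) and C6-O5 at 2.03 Å (bond order 0.34). 41%: so far, on the mean, the three forming and breaking bonds have come at the saddle point; over 61 steps of the class, computed alike, the median is 45%, and the middle eight tenths run from 40% to 51%: this step lies at the lower edge of that span, within a point of its end. These steps split at their median reaction energy, +3.3 kcal/mol: the half with the lower reaction energies has its saddle points at a median of 42%, the other half at 48%: in this class the bonds have come less far at the saddle points of the steps with the lower reaction energies; this step is of the half with the higher reaction energies. The 116 classes computed alike, cut in three by their median reaction energies: in the most downhill third (-107.7 kcal/mol to -31.9 kcal/mol) the classes' saddle points lie at a median of 27%, in the middle third at 40%, in the third at the uphill end (-6.0 kcal/mol to +37.8 kcal/mol) at 51%; this step's class, at +3.3 kcal/mol, is of the last third; for related steps textbooks know this direction, the more downhill the earlier the saddle point, as the Hammond postulate. A next step of this step's class has 6 points to allow for around the class's median: eight of ten or more of its steps keep within that; less far the lower that next step's reaction energy. B3LYP-D3(BJ)/def2-SVP puts this step's barrier too low: on the same geometries ωB97M-V/def2-TZVP gives 43.8 kcal/mol.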